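`C[Si](C)(C)[C:7]1=[C:6](C)[CH2:8][O:4][C:5](=O)[CH2:9]1`

Take the bonds C9-C5 and C8-O4 in this reaction, and ask what becomes of each: `C[Si](C)(C)[C:7]1=[C:6](C)[CH2:8][O:4][C:5](=O)[CH2:9]1>>C[Si](C)(C)[C:7]([C:6](C)=[CH2:8])=[CH2:9].O=[C:5]=[O:4]`. As drawn, from left to right, this step is a retro-hetero-Diels-Alder loss of carbon dioxide from a 3,6-dihydro-2-pyranone to a diene.

What are you looking at on the left? A six-membered cyclic ester with one carbon-carbon double bond in its ring. On the right you find two molecules: a diene that carries a silyl group, and carbon dioxide. How does the one molecule come apart? C9-C5 breaks, which cuts the ring between the methylene carbon C9 and the carbonyl carbon C5. C8-O4 breaks as well, which cuts the ring between the methylene carbon C8 and the ester oxygen O4. Where do C5 and O4 end up? They are the carbon and one of the two oxygens of the carbon dioxide, and O4-C5 rises to a double bond. Does any pair of atoms become bonded that was unbonded in the reactant? No: what is new on the product side lies between atoms that were already neighbours. In the diene, C9-C7 rises to a double bond and C6-C8 rises to a double bond, while C7-C6 drops to a single bond. C9 and C8 are the two methylene ends of the diene. And what sits on its inner carbons? C7 carries a trimethylsilyl group, and C6 carries a methyl group.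

The level is B3LYP-D3(BJ)/def2-SVP in the gas phase, for geometries and harmonic frequencies too; in this class one molecule becomes two; each reaction energy is the difference between the separate, relaxed molecules of the two sides: what the product side has, less what the reactant side has; each species counts as an ideal gas at 1 atm, 298.15 K. This step's reaction energy: 5.4 kcal/mol in electronic energy, -9.6 kcal/mol in free energy; the correction is -15.0 kcal/mol. By itself the entropy term is -12.3 kcal/mol: each of the two products has translation and rotation of its own, where the one reactant had a single share; beside the entropy term stands -2.7 kcal/mol of zero-point energy and thermal enthalpy. For the 8,144 computed steps of whatever class in which one molecule becomes two, the largest with 24 non-hydrogen atoms, the corrections have their median at -15.1 kcal/mol; -17.1 kcal/mol to -13.3 kcal/mol holds four in five; a step of an unknown class can go by this: take 15.1 kcal/mol off its electronic reaction energy, give or take 2.0 kcal/mol. That margin comes from the steps counted, most of which lose a small molecule, and does not hold for every class: many steps that split a molecule take off about 18 kcal/mol. In this one class 492 steps are counted: median correction -14.5 kcal/mol, four fifths of them between -15.2 kcal/mol and -13.7 kcal/mol; the step told here stands inside that range. For a further step of the class: take 14.5 kcal/mol off its electronic reaction energy to obtain the one in free energy; margin 0.8 kcal/mol (how far that range reaches from its median); a margin here is on the correction alone, not on the reaction energy's own accuracy. For this step the coarser estimate is -9.7 kcal/mol, the computed value -9.6 kcal/mol: 0.1 kcal/mol away, inside the coarser rule's margin of 2.0 kcal/mol. By the class's median, 5.4 kcal/mol less 14.5 kcal/mol, the estimate for this step is -9.1 kcal/mol: a gap of 0.5 kcal/mol to the computed -9.6 kcal/mol, inside the class's margin of 0.8 kcal/mol; the nearer estimate is the coarser one.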